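Look at the reacting atoms in `[CH3:4][OH:7].c1cncc(C[CH:8]=[O:9])c1>>[CH2:4]=[O:7].c1cncc(C[CH2:8][OH:9])c1`. On the left, C4 bears the hydrogen H4 and the hydroxyl oxygen O7, and O7 bears H7. C8 is an aldehyde carbon, doubly bonded to O9, and next to it stands a methylene group that links it to the pyridine ring. What has to change? H4 moves from C4 to C8, and H7 moves from O7 to O9. So two bonds form, H4-C8 and H7-O9, and two break, H4-C4 and O7-H7. C4-O7 rises to a double bond, and C8-O9 drops to a single bond. As drawn, from left to right, this step is an uncatalysed transfer of two hydrogens from an alcohol to a carbonyl group.

What would you expect from these structures? The forecaster pictured H4 bridging C4 and C8 and H7 bridging O7 and O9. It expected considerable bond stretching at the saddle point and little charge stabilisation. For the energy balance, the forecaster reasoned that stripping two hydrogens from the alcohol should cost a considerable amount. The forecaster thought the methylene group next to C8 should slightly stabilise the aldehyde. It reasoned that adding the hydrogens to this aldehyde should release less than the matching addition to the carbonyl that the alcohol leaves behind. It judged the pyridine ring too remote to alter this more than marginally. The forecaster concluded that the balance should favour the reactants.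

So how high is the barrier? Energies are given in electronic energy at ωB97M-V/def2-TZVP//B3LYP-D3(BJ)/def2-SVP in the gas phase and a barrier is counted from the separated molecules, unless something else is named. The calculation gives a 29.8 kcal/mol barrier at ωB97M-V/def2-TZVP//B3LYP-D3(BJ)/def2-SVP in the gas phase, in electronic energy, above the separated molecules. The blind forecast of 40.0 kcal/mol for the barrier in electronic energy above the separated molecules at ωB97M-V/def2-TZVP//B3LYP-D3(BJ)/def2-SVP in the gas phase proved 10.2 kcal/mol too high.

What happens if you change just the level of theory? Keeping the structures of the saddle point and of the minima on both sides as B3LYP-D3(BJ)/def2-SVP gave them, the barrier in electronic energy above the separated molecules in the gas phase is 21.1 kcal/mol at B3LYP-D3(BJ)/def2-SVP, 24.6 kcal/mol at B3LYP-D3(BJ)/6-31G(d), 28.6 kcal/mol at ωB97X-D/def2-TZVP and 29.8 kcal/mol at ωB97M-V/def2-TZVP. You also want the shifts against the geometry's own level. In electronic energy in the gas phase, the change from B3LYP-D3(BJ)/def2-SVP to B3LYP-D3(BJ)/6-31G(d)//B3LYP-D3(BJ)/def2-SVP raises the barrier, counted from the separated molecules, by 3.5 kcal/mol. On the same footing, in electronic energy in the gas phase, the change from B3LYP-D3(BJ)/def2-SVP to ωB97X-D/def2-TZVP//B3LYP-D3(BJ)/def2-SVP raises the barrier, counted from the separated molecules, by 7.5 kcal/mol.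

And if you surround the molecules with a continuum? Take one solvent with two models. At B3LYP-D3(BJ)/def2-SVP, in electronic energy, a conductor-like polarizable continuum model of toluene in place of the gas phase raises the barrier, counted from the separated molecules, by 1.1 kcal/mol. With the second model, at B3LYP-D3(BJ)/def2-SVP, in electronic energy, the SMD (solvation model based on density) continuum model of toluene in place of the gas phase moves the barrier, counted from the separated molecules, by 0.6 kcal/mol: the two values count as about the same. Now take a second solvent in the same way. At B3LYP-D3(BJ)/def2-SVP, in electronic energy, a conductor-like polarizable continuum model of acetonitrile in place of the gas phase raises the barrier, counted from the separated molecules, by 1.8 kcal/mol. Its second model completes the comparison: at B3LYP-D3(BJ)/def2-SVP, in electronic energy, the SMD (solvation model based on density) continuum model of acetonitrile in place of the gas phase moves the barrier, counted from the separated molecules, by 0.8 kcal/mol: the two values count as about the same.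

Where does the step lead? The path ends with a reaction energy of 6.5 kcal/mol at ωB97M-V/def2-TZVP//B3LYP-D3(BJ)/def2-SVP in the gas phase, in electronic energy, between the minima at the two ends of the path. The path also carries a reaction energy of 8.2 kcal/mol at B3LYP-D3(BJ)/def2-SVP in the gas phase, in electronic energy, between the minima at the two ends of the path. The two sides show a reaction energy of 3.4 kcal/mol at ωB97M-V/def2-TZVP//B3LYP-D3(BJ)/def2-SVP in the gas phase, in electronic energy, between the separate, relaxed molecules of the two sides. The blind forecast of 5.0 kcal/mol for the reaction energy in electronic energy between the separate, relaxed molecules of the two sides at ωB97M-V/def2-TZVP//B3LYP-D3(BJ)/def2-SVP in the gas phase proved 1.6 kcal/mol too high, which counts as a hit.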